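The forecaster could see the drawn structures and the bonds that change, and it could see no number of the calculation. The reactant is `C[C@:4]1(c2cccc([N+](=O)[O-])c2)[CH2:2][C:8](=O)[O:5]1`, a lactone with a four-membered ring. A methyl group and an aryl ring with a nitro group in the meta position share C4, and C8 carries the carbonyl oxygen. The products are `C[C:4](=[O:5])c1cccc([N+](=O)[O-])c1` and `[CH2:2]=[C:8]=O`. C2-C4 and O5-C8 break, while C2-C8 and C4-O5 each rise to a double bond. Lengths, charges and energies all lay out of the forecaster's sight.

Which of the two breaking bonds would give way more readily? The forecaster pictured C4 taking on positive charge as C2-C4 stretched, with support from the ring oxygen and the aryl ring. It expected the electrons left on C2 to spread into the neighbouring carbonyl group. The forecaster reasoned that this polarised stretching would be the cheap part of the reaction. It concluded that C2-C4 would be much longer than O5-C8 at the saddle point. O5-C8 was expected to be only moderately elongated there.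

How much would the whole change cost? The forecaster argued that two strong sigma bonds would have to break while the compensating pi bonds were only partly formed. It expected the ketene to be a poor thermodynamic sink. The forecaster reasoned that the nitro group would raise the barrier slightly, since it would withdraw electrons from the ring and disfavour positive charge at C4. It arrived at a single figure for the barrier on these arguments alone.

Where along the path would the saddle point sit? The forecaster reasoned that it would lie late because the reaction would be endergonic and the saddle point would resemble the separating fragments.

Now the calculation, and the lengths come first, since they can be set straight beside the drawing. The path opens with C2-C4 at 1.55 Å at the reactant end of the path and reaches C2-C4 at 2.41 Å at the transition state. The forecast of 2.15 Å for C2-C4 came out 0.26 Å too short. The other breaking bond goes from O5-C8 at 1.37 Å at the reactant end of the path to O5-C8 at 1.62 Å at the transition state. The forecast of 1.75 Å for O5-C8 came out 0.13 Å too long, which counts as a hit.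

The next question is the energy of the step. Barriers are counted from the reactant at its lowest located minimum; unless something else is named they are given in free energy (low modes after Grimme, 1 atm), in the gas phase, at M06-2X/def2-TZVP//B3LYP-D3(BJ)/def2-SVP. The balance between the two sides of the reaction is a reaction energy of 7.5 kcal/mol in free energy (low modes after Grimme, 1 atm) between the separate, relaxed molecules of the two sides at M06-2X/def2-TZVP//B3LYP-D3(BJ)/def2-SVP in the gas phase. For the step itself the calculation arrives at a barrier in free energy (low modes after Grimme, 1 atm) above the reactant at its lowest located minimum at M06-2X/def2-TZVP//B3LYP-D3(BJ)/def2-SVP in the gas phase that comes to 49.8 kcal/mol. The blind forecast of 48.0 kcal/mol for the barrier in free energy (low modes after Grimme, 1 atm) above the reactant at its lowest located minimum at M06-2X/def2-TZVP//B3LYP-D3(BJ)/def2-SVP in the gas phase came out 1.8 kcal/mol too low, which counts as a hit.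

What remains is the look of the saddle point, and the ring atoms come next. Bond orders are Wiberg bond orders in the IAO basis and charges are IAO charges, at B3LYP-D3(BJ)/def2-SVP. The path opens with a charge of -0.33 e on C2 at the reactant end of the path and reaches a charge of -0.45 e on C2 at the transition state. At the other end of the same breaking bond, the values are a charge of 0.23 e on C4 at the reactant end of the path and a charge of 0.35 e on C4 at the transition state. The ring oxygen shows a charge of -0.38 e on O5 at the reactant end of the path and a charge of -0.38 e on O5 at the transition state. The carbonyl carbon shows a charge of 0.53 e on C8 at the reactant end of the path and a charge of 0.46 e on C8 at the transition state.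

How far have the bonds come at that point? The saddle point has C2-C4 with a bond order of 0.29 and O5-C8 with a bond order of 0.59. Beside them stand C2-C8 with a bond order of 1.37 and C4-O5 with a bond order of 1.28. C2-C4 has made 70% of its change in bond order, and O5-C8 has made 43% of its change in bond order. The two breaking bonds have made 57% of their change in bond order on average. The path runs in one stage. As for where the saddle point lies, the blind forecast that the transition state would be late does not hold: the saddle point is central.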